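`C[C:2]([CH:9]=[CH2:8])=[CH2:1].O=[N+]([O-])[C:5]#[C:4]C(F)(F)F>>C[C:2]1=[CH:9][CH2:8][C:5]([N+](=O)[O-])=[C:4](C(F)(F)F)[CH2:1]1`

`N#C[C:2]([CH:9]=[CH2:8])=[CH2:1].O=[N+]([O-])[C:5]#[C:4]C(F)(F)F>>N#C[C:2]1=[CH:9][CH2:8][C:5]([N+](=O)[O-])=[C:4](C(F)(F)F)[CH2:1]1`

As drawn, from left to right, either reaction is a Diels-Alder reaction with an alkyne as the dienophile.

What stays the same in both reactions is the alkyne, `O=[N+]([O-])[C:5]#[C:4]C(F)(F)F`, and the way the new ring is built. The alkyne carries a nitro group on C5 and a trifluoromethyl group on C4, with the carbon-carbon triple bond between those two atoms. Its partner in both cases is a diene with a chain of four carbons, C1, C2, C9 and C8 in a row, drawn with double bonds at C2-C1 and C8-C9. The end carbons, C1 and C8, are plain methylene groups.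

Two bonds form: C8-C5 and C1-C4. As drawn, nothing breaks outright. C2-C1 drops to a single bond, C8-C9 drops to a single bond, and C9-C2 rises to a double bond. C5-C4, a triple bond in the alkyne, stands as a double bond in the product.

One group differs, and it sits on C2. The methyl member has a methyl group there, `[CH2:8]=[CH:9][C:2](=[CH2:1])C`, and the cyano member has a cyano group, `[CH2:8]=[CH:9][C:2](=[CH2:1])C#N`. C2 is an inner carbon of the diene and takes on no new bond to the alkyne; it is directly bonded to C1, which does.

The products are six-membered carbon rings, running C1, C2, C9, C8, C5, C4, with double bonds at C9-C2 and C5-C4: `C[C:2]1=[CH:9][CH2:8][C:5]([N+](=O)[O-])=[C:4](C(F)(F)F)[CH2:1]1` for the methyl member and `N#C[C:2]1=[CH:9][CH2:8][C:5]([N+](=O)[O-])=[C:4](C(F)(F)F)[CH2:1]1` for the cyano member. Each carries its group on C2, the nitro group on C5 and the trifluoromethyl group on C4.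

A gap is called only where it is larger than 1.0 kcal/mol; both members' barriers are counted from the separated molecules; each structure is the one optimised at B3LYP-D3(BJ)/def2-SVP, whatever the level of its energy; all barriers here are electronic energies in the gas phase.

The methyl member's barrier stands at 2.2 kcal/mol and the cyano member's at 5.6 kcal/mol at B3LYP-D3(BJ)/def2-SVP; between the two lies a gap of 3.4 kcal/mol, the methyl member being the lower.

At B3LYP-D3(BJ)/def2-TZVP the calculation gives 4.8 kcal/mol for the methyl member and 8.5 kcal/mol for the cyano member: the methyl member has the lower barrier, by 3.7 kcal/mol.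

Set against B3LYP-D3(BJ)/def2-SVP, B3LYP-D3(BJ)/def2-TZVP moves the methyl member's barrier by +2.6 kcal/mol and the cyano member's by +2.9 kcal/mol; taken as the cyano member's barrier less the methyl member's, the gap is +3.4 kcal/mol at B3LYP-D3(BJ)/def2-SVP and +3.7 kcal/mol at B3LYP-D3(BJ)/def2-TZVP, a move of 0.3 kcal/mol.

Over 215 counted pairs, made of 239 reactions of this class, by size, the median move is 2.5 kcal/mol for a barrier and 0.2 kcal/mol for a gap, and eight gaps of ten move by 0.5 kcal/mol or less; of the 138 pairs with a called gap at B3LYP-D3(BJ)/def2-SVP the order is the same at B3LYP-D3(BJ)/def2-TZVP for 124, the other way round for none and too close to call for 14; the class's count takes in this pair too.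

Turning to a further pair of the class, the gap at B3LYP-D3(BJ)/def2-SVP carries over to B3LYP-D3(BJ)/def2-TZVP as it is, within 0.5 kcal/mol in eight cases of ten; a barrier by itself moves by 2.5 kcal/mol in the median, at least twice as far as a gap (0.2 kcal/mol); what is counted is what the change of level does to a pair's gap, not the error of either level.

For this pair the gap's move is 0.3 kcal/mol: within the 0.5 kcal/mol that covers eight cases of ten; the methyl member has the lower barrier at B3LYP-D3(BJ)/def2-SVP and at B3LYP-D3(BJ)/def2-TZVP alike: the order holds.

How often such an estimate holds was counted on some computed cases of the class; for further cases it may hold less often.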